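Look first at what sits on the reacting carbons in `N#C/[CH:8]=[CH:2]/[CH:6]=[CH2:3].C[C:9]#[C:1]C=O>>C[C:9]1=[C:1](C=O)[CH2:3][CH:6]=[CH:2][C@@H:8]1C#N`. In `[CH2:3]=[CH:6]/[CH:2]=[CH:8]/C#N`, C8 carries the cyano group, C2 and C6 carry one hydrogen each, and C3 is a methylene end. In `C[C:9]#[C:1]C=O`, C9 carries a methyl group and C1 carries the aldehyde group. The product `C[C:9]1=[C:1](C=O)[CH2:3][CH:6]=[CH:2][C@@H:8]1C#N` is a six-membered ring. Its new bonds are C3-C1 and C8-C9. C6-C2 rises to a double bond. C3-C6 and C2-C8 drop to single bonds, and C1-C9 drops to a double bond.

The step drawn here, read from left to right, is a Diels-Alder reaction with an alkyne as the dienophile. Turning an acyl group about its bond to the alkyne carbon can give more than one saddle point, and only one of them is given here, so its barrier is not shown to be the lowest; a check of eight reactions of amide, aldehyde, trifluoromethyl ketone and diester alkynes (b3lyp-d3bj with def2-svp, up to five starts each) found two to four, the two lowest about the same in height on six, close on two.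

From the structures alone the forecaster judged the electronic match mediocre. It expected the aldehyde on C1 to make the alkyne a decent electron-poor partner. It expected the cyano group on C8 to pull electron density from the other partner, and it thought the barrier should sit above that of a simple unsubstituted case. The forecaster reasoned that both partners would be polarised to put C3 on C9, and it expected a penalty for the path drawn here. The forecaster reasoned that the extended chain would have to rotate into the cisoid shape, and it expected that cost to count toward the barrier. The forecaster reasoned that two pi bonds would be traded for two new sigma bonds. It expected the aldehyde to stay conjugated and the cyano group to lose its conjugation.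

Now for the numbers a chemist would want to quote. From here on, unless the sentence names something else, read every energy as electronic energy at ωB97M-V/def2-TZVP on geometries from B3LYP-D3(BJ)/def2-SVP in the gas phase and every barrier as measured from the separated molecules. For the climb itself the calculation gives a 20.4 kcal/mol barrier in electronic energy above the separated molecules at ωB97M-V/def2-TZVP//B3LYP-D3(BJ)/def2-SVP in the gas phase. The blind forecast of 26.0 kcal/mol for the barrier in electronic energy above the separated molecules at ωB97M-V/def2-TZVP//B3LYP-D3(BJ)/def2-SVP in the gas phase turned out 5.6 kcal/mol too high.

That is one way of counting the same saddle point. A second starting point for the count is the pair already sitting together, and from there the calculation has a 25.2 kcal/mol barrier in electronic energy above the complex of the two partners at ωB97M-V/def2-TZVP//B3LYP-D3(BJ)/def2-SVP in the gas phase. In the calculation, counted from the complex of the two partners the barrier in electronic energy at B3LYP-D3(BJ)/def2-SVP in the gas phase is 8.4 kcal/mol higher than counted from the separated molecules. Keep basis-set superposition in mind: with a double-zeta basis, partners that sit close use each other's basis functions, so the complex and the saddle point both come out a few kcal/mol too low relative to the separated molecules.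

Now keep the structures and change the method. In the calculation, level after level on the same structures (the saddle point and the minima on both sides, from B3LYP-D3(BJ)/def2-SVP), the barrier in electronic energy above the separated molecules in the gas phase reads 13.6 kcal/mol at B3LYP-D3(BJ)/def2-SVP, 19.8 kcal/mol at M06-2X/def2-TZVP, 18.1 kcal/mol at ωB97X-D/def2-SVP and 20.4 kcal/mol at ωB97M-V/def2-TZVP. Taken one at a time, in electronic energy in the gas phase, the change from B3LYP-D3(BJ)/def2-SVP to M06-2X/def2-TZVP//B3LYP-D3(BJ)/def2-SVP raises the barrier, counted from the separated molecules, by 6.2 kcal/mol. Likewise, in electronic energy in the gas phase, the change from B3LYP-D3(BJ)/def2-SVP to ωB97X-D/def2-SVP//B3LYP-D3(BJ)/def2-SVP raises the barrier, counted from the separated molecules, by 4.5 kcal/mol.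

Last comes the solvent around the molecules, with two solvents and two models of each. With the first solvent, the barrier, counted from the separated molecules, rises by 1.5 kcal/mol on the way from the gas phase into a conductor-like polarizable continuum model of toluene, at B3LYP-D3(BJ)/def2-SVP, in electronic energy. Changing the model there, the barrier, counted from the separated molecules, rises by 2.4 kcal/mol on the way from the gas phase into the SMD (solvation model based on density) continuum model of toluene, at B3LYP-D3(BJ)/def2-SVP, in electronic energy. Moving to the other solvent, the barrier, counted from the separated molecules, rises by 2.8 kcal/mol on the way from the gas phase into a conductor-like polarizable continuum model of acetonitrile, at B3LYP-D3(BJ)/def2-SVP, in electronic energy. With its second model, the barrier, counted from the separated molecules, rises by 3.0 kcal/mol on the way from the gas phase into the SMD (solvation model based on density) continuum model of acetonitrile, at B3LYP-D3(BJ)/def2-SVP, in electronic energy.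

That leaves the question of where the step leads. The path shows a reaction energy of -51.5 kcal/mol in electronic energy between the minima at the two ends of the path at B3LYP-D3(BJ)/def2-SVP in the gas phase. The path also shows a reaction energy of -55.6 kcal/mol in electronic energy between the minima at the two ends of the path at ωB97M-V/def2-TZVP//B3LYP-D3(BJ)/def2-SVP in the gas phase. The two sides show a reaction energy of -60.3 kcal/mol in electronic energy between the separate, relaxed molecules of the two sides at ωB97M-V/def2-TZVP//B3LYP-D3(BJ)/def2-SVP in the gas phase. The blind forecast of -47.0 kcal/mol for the reaction energy in electronic energy between the separate, relaxed molecules of the two sides at ωB97M-V/def2-TZVP//B3LYP-D3(BJ)/def2-SVP in the gas phase turned out 13.3 kcal/mol too high.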